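The question is which bonds change in `FC(F)(F)[C:7]([O:3][CH2:9][C:5]#[CH:4])=[CH2:8]>>FC(F)(F)[C:7](=[O:3])[CH2:8][CH:4]=[C:5]=[CH2:9]`, between which atoms, and what the calculation gives for the barrier of that step. The ring of atoms in which the bonds change runs, at the saddle point, through C8, C7, O3, C9, C5 and C4 and closes from C4 to C8: the reacting atoms form a ring of six atoms. As drawn, from left to right, this step is a propargyl Claisen-type [3,3]-sigmatropic rearrangement to an allene.

The reactant is an ether, and its oxygen O3 links two carbon chains. On one side O3 is bonded to C7, a carbon of a terminal carbon-carbon double bond. C7 also bears the trifluoromethyl group, and its double-bond partner C8 is a methylene end with two hydrogens. On the other side O3 is bonded to C9, a methylene carbon with two hydrogens, and C9 is joined by a single bond to C5. C5 and C4 are the two carbons of a terminal triple bond: C5 bears no hydrogen and C4 bears one. C8 and C4 are the two ends of the reacting chain, and the reactant has no bond between them.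

Reactant and product are isomers, and all six bonds of the ring change: one forms, one breaks, four change order. The bond C8-C4 forms, a new carbon-carbon single bond. The bond O3-C9 breaks. C7-O3 rises to a double bond and C8-C7 drops to a single bond. C9-C5 rises to a double bond, and C5-C4, a triple bond as drawn, becomes a double bond. No bond to the trifluoromethyl group is among the six, and no hydrogen changes its carbon.

What is new in the product is a ketone at C7, which keeps the trifluoromethyl group, and an allene from C4 through C5 to C9, with C9 now a methylene end; the methylene C8 links the two.

Both barriers count from the reactant at its lowest located minimum, at B3LYP-D3(BJ)/def2-SVP, with geometries and harmonic frequencies of that level, as an ideal gas at 298.15 K and 1 atm; in this class one molecule passes through the saddle point. A Gibbs free energy of activation adds to the electronic barrier the changes in zero-point energy, thermal enthalpy and, times minus the temperature, entropy. The barrier goes from 24.5 kcal/mol in electronic energy to 23.6 kcal/mol in free energy: by -0.9 kcal/mol. 177 reactions counted for the class: a median correction of -0.6 kcal/mol, four in five between -1.4 kcal/mol and +0.5 kcal/mol; here it lies inside that range. What to try on a further reaction of the class: take off 0.6 kcal/mol, allow a margin of 1.1 kcal/mol; at least four cases in five stayed inside that. For this reaction the median correction gives 23.9 kcal/mol, the computed barrier 23.6 kcal/mol: a gap of 0.3 kcal/mol, inside the margin.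

How often such an estimate holds was counted on some computed cases of the class; for further cases it may hold less often.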